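`CC(C)/[CH:6]=[S+:8]/[O-:5].C[C:3]#[CH:4]`

What happens to this ring closure when the methyl group on the alkyne is replaced by a 2-furyl group?

Let us start with what both reactions share. The partner `CC(C)/[CH:6]=[S+:8]/[O-:5]` is the same molecule in each, with its isopropyl group on C6 and the atoms C6, S8 and O5 as its reacting unit. The other partner brings the triple bond C3-C4, with a hydrogen on C4. Two bonds form in both reactions, C6-C3 and O5-C4, and the ring that closes holds five atoms: C6, C3, C4, O5 and S8. C6-S8 drops to a single bond, and C3-C4 drops to a double bond. The same labels serve in both reactions.

Now the one difference. The methyl member starts from `[CH:4]#[C:3]C`, and the 2-furyl member starts from `[CH:4]#[C:3]c1ccco1`. The group in question stands directly on C3, an atom that gains a new bond. In the products, `C[C:3]1=[CH:4][O:5][S:8][C@H:6]1C(C)C` and `CC(C)[C@@H:6]1[S:8][O:5][CH:4]=[C:3]1c1ccco1`, the group is still on C3, now a ring atom.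

That leaves three questions. What does this change do to the barrier? What does it do at each of the two forming bonds in the transition state? And where does each reaction end?

Unless something else is named, an energy here is an electronic energy at ωB97M-V/def2-TZVP on geometries from B3LYP-D3(BJ)/def2-SVP in the gas phase, and a barrier is counted from the separated molecules. The calculation finds that going from the methyl member to the 2-furyl member lowers the barrier in electronic energy above the separated molecules at ωB97M-V/def2-TZVP//B3LYP-D3(BJ)/def2-SVP in the gas phase by 2.9 kcal/mol, from 24.5 kcal/mol to 21.6 kcal/mol.

Now the transition states, each with the reacting atoms in a ring of five. The bond orders are of Wiberg's kind, in the IAO basis, at B3LYP-D3(BJ)/def2-SVP. The group stands on C3. The bond to ask about next is C6-C3, the new bond at that atom. How long is it in each member? C6-C3 at the transition state of the 2-furyl member, 2.41 Å, is longer than that bond at the transition state of the methyl member, 2.27 Å. Then O5-C4, the new bond at C4: O5-C4 at the transition state of the methyl member, 2.10 Å, is longer than that bond at the transition state of the 2-furyl member, 1.98 Å.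

How do the two new bonds of one member stand to each other? In the calculation, C6-C3 and O5-C4 are about equally far along at the transition state of the methyl member. Set side by side, the two members are about the same in the mean share of their change in bond order that the two forming bonds have made and the synchronicity, all at the transition state. Along the reaction path, the transition state is early in both members.

Where does each reaction end? Both end in the five-membered ring, and the reaction energy in electronic energy between the separate, relaxed molecules of the two sides at ωB97M-V/def2-TZVP//B3LYP-D3(BJ)/def2-SVP in the gas phase for the 2-furyl member, -55.4 kcal/mol, is lower than that for the methyl member, -50.9 kcal/mol.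

Beside the main barriers stands a second pair: the barrier in electronic energy above the separated molecules at B3LYP-D3(BJ)/def2-SVP in the gas phase for the methyl member, 13.8 kcal/mol, is higher than that for the 2-furyl member, 10.1 kcal/mol.

And the distances at the transition state, do they go with the barrier here?

In this pair the lower barrier in electronic energy above the separated molecules at ωB97M-V/def2-TZVP//B3LYP-D3(BJ)/def2-SVP in the gas phase goes with the shorter O5-C4 distance at the transition state.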